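The drawing shows which groups sit at the reacting atoms: `C/[N+:4]([CH2-:2])=[CH:1]/C#N.C1CC1[C:8]#[CH:6]>>C[N:4]1[CH2:2][C:8](C2CC2)=[CH:6][C@@H:1]1C#N`. The step drawn here, read from left to right, is a 1,3-dipolar cycloaddition of an azomethine ylide to an alkyne. In the ylide `C/[N+:4]([CH2-:2])=[CH:1]/C#N`, C1 carries a cyano group and one hydrogen and is joined by a double bond to N4, which bears a positive charge and a methyl group. The other end of the ylide is C2, a methylene carbon with a negative charge, also bonded to N4. In the alkyne `C1CC1[C:8]#[CH:6]`, C8 carries a cyclopropyl group and C6 carries one hydrogen. Two bonds form: C1-C6 joins the cyano-bearing carbon to the hydrogen-bearing alkyne carbon, and C2-C8 joins the methylene carbon to the cyclopropyl-bearing alkyne carbon. The product `C[N:4]1[CH2:2][C:8](C2CC2)=[CH:6][C@@H:1]1C#N` has a new five-membered ring made of N4, C2, C8, C6 and C1. C6-C8, a triple bond in the alkyne, is the double bond of that ring, C1-N4 is now a single bond, N4 and C2 carry no charge, and C1 is a stereocentre. Gas phase, electronic energies, barriers from the separated molecules; the geometries come from B3LYP-D3(BJ)/def2-SVP. The barrier of this step: 2.7 kcal/mol at B3LYP-D3(BJ)/def2-SVP; 5.4 kcal/mol at B3LYP-D3(BJ)/def2-TZVP; the move, +2.7 kcal/mol. The class's own record, 49 steps computed alike: a median move of +2.6 kcal/mol, eight of ten from +2.1 kcal/mol to +3.0 kcal/mol: this step lies inside that span. Take the barrier at B3LYP-D3(BJ)/def2-SVP of a next step computed alike and add the median of its class; the barrier at B3LYP-D3(BJ)/def2-TZVP should lie within 0.5 kcal/mol of that: of the steps counted, eight of ten or more bear that out. With nothing added this step's barrier at B3LYP-D3(BJ)/def2-SVP lies 2.7 kcal/mol from the one at B3LYP-D3(BJ)/def2-TZVP; the class's median brings it to 5.3 kcal/mol, which is 0.1 kcal/mol off: within the allowance. This step belongs to the 49 steps counted.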